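`COC(=O)[N:6]=[N+:4]=[N-:9].CCC[C:2]#[C:3]C`

The azide carries an ester group on N6, N4 is its central nitrogen, and N9 is the terminal nitrogen with no substituent. The alkyne carries a propyl group on C2 and a methyl group on C3. Drawn in full, the step is `COC(=O)[N:6]=[N+:4]=[N-:9].CCC[C:2]#[C:3]C>>CCC[c:2]1[n:9][n:4][n:6](C(=O)OC)[c:3]1C`.

As drawn, from left to right, this step is a 1,3-dipolar cycloaddition of an azide to an alkyne.

Which bonds must form? Two bonds form, N6-C3 and N9-C2, and they close a ring of five atoms: N6, N4, N9, C2 and C3. The ester group stays on N6 in the product, next to the methyl group on C3.

How high should the barrier be? The forecaster reasoned that the ester group would pull electron density from the azide and lower its frontier orbitals. It expected this to take something off the barrier. The two alkyl groups should make the alkyne modestly electron-rich. The forecaster expected no help from ring tension in the alkyne.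

How far down should the product lie? The forecaster expected a strongly exothermic step. It reasoned that two pi bonds would become two sigma bonds in an aromatic ring. It argued that the charge separation of the azide would be relieved. The alkyl groups and the ester group on the ring nitrogen should trim that gain slightly.

What height does the calculation find? For what comes next, unless the sentence names something else, read every energy as electronic energy at ωB97M-V/def2-TZVP on geometries from B3LYP-D3(BJ)/def2-SVP in the gas phase and every barrier as measured from the separated molecules. The calculation gives a 20.9 kcal/mol barrier at ωB97M-V/def2-TZVP//B3LYP-D3(BJ)/def2-SVP in the gas phase, in electronic energy, above the separated molecules. The blind forecast of 22.0 kcal/mol for the barrier in electronic energy above the separated molecules at ωB97M-V/def2-TZVP//B3LYP-D3(BJ)/def2-SVP in the gas phase turned out 1.1 kcal/mol too high, which counts as a hit.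

How does that height move with the kind of energy? Zero-point energy enters first, and the saddle point then shows a 21.4 kcal/mol barrier at ωB97M-V/def2-TZVP//B3LYP-D3(BJ)/def2-SVP in the gas phase, in electronic energy with zero-point energy, above the separated molecules. Enthalpy comes with a 21.1 kcal/mol barrier at ωB97M-V/def2-TZVP//B3LYP-D3(BJ)/def2-SVP in the gas phase, in enthalpy, above the separated molecules. Free energy brings a 33.9 kcal/mol barrier at ωB97M-V/def2-TZVP//B3LYP-D3(BJ)/def2-SVP in the gas phase, in free energy (harmonic, 1 atm), above the separated molecules.

The treatment of low modes after Grimme places each vibration's entropy between that of a harmonic oscillator and that of a free rotor, the softer the vibration the closer to the rotor, while zero-point energy and enthalpy stay harmonic. This treatment yields a 34.8 kcal/mol barrier at ωB97M-V/def2-TZVP//B3LYP-D3(BJ)/def2-SVP in the gas phase, in free energy (low modes after Grimme, 1 atm), above the separated molecules.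

What does the standard state do? With the standard state changed, the harmonic treatment comes to a 32.0 kcal/mol barrier at ωB97M-V/def2-TZVP//B3LYP-D3(BJ)/def2-SVP in the gas phase, in free energy (harmonic, 1 M), above the separated molecules. The treatment after Grimme, in that same state, comes to a 32.9 kcal/mol barrier at ωB97M-V/def2-TZVP//B3LYP-D3(BJ)/def2-SVP in the gas phase, in free energy (low modes after Grimme, 1 M), above the separated molecules.

Where does the step lead? The path ends with a -61.1 kcal/mol reaction energy at ωB97M-V/def2-TZVP//B3LYP-D3(BJ)/def2-SVP in the gas phase, in electronic energy, between the minima at the two ends of the path. The geometry's own functional gives a -58.9 kcal/mol reaction energy at B3LYP-D3(BJ)/def2-SVP in the gas phase, in electronic energy, between the minima at the two ends of the path. The relaxed molecules show a -66.7 kcal/mol reaction energy at ωB97M-V/def2-TZVP//B3LYP-D3(BJ)/def2-SVP in the gas phase, in electronic energy, between the separate, relaxed molecules of the two sides. The blind forecast of -55.0 kcal/mol for the reaction energy in electronic energy between the separate, relaxed molecules of the two sides at ωB97M-V/def2-TZVP//B3LYP-D3(BJ)/def2-SVP in the gas phase turned out 11.7 kcal/mol too high.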